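In `CO[C:4](=[CH2:6])[N-:9][N+:3]#[C:2]c1ccc([N+](=O)[O-])cc1`, C2 carries a nitrophenyl ring and is joined by a triple bond to N3. C6 is a methylene end, doubly bound to C4, and C4 bears a methoxy group as well as N9. The formal charges of the chain stand on N9, negative, and on N3, positive. The drawing on the other side is `CO[C:4]1=[N:9][N:3]=[C:2](c2ccc([N+](=O)[O-])cc2)[CH2:6]1`, which holds a ring of five atoms.

Set side by side, the two drawings show what has to happen at the ends of the chain: C2-C6 forms. The step drawn here, read from left to right, is a 1,5-electrocyclisation of an N-vinyl nitrile imine. The rest is a redrawing of bonds already there. C4-C6 drops to a single bond, N9-C4 rises to a double bond, and C2-N3 goes from triple to double.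

How close have C2 and C6 come at the saddle point? The optimised structure has C2-C6 at 2.50 Å at the transition state, and the path ends with C2-C6 at 1.51 Å at the product end of the path.

Bond orders are Wiberg bond orders in the IAO basis and charges are IAO charges, at B3LYP-D3(BJ)/def2-SVP. How far has the new bond come at the saddle point? The calculation finds a C2-C6 bond order of 0.28 at the transition state, and C2-C6 has made 24% of its change in bond order.

And the bonds of the chain? Around C4 the saddle point holds a C4-C6 bond order of 1.49 and an N9-C4 bond order of 1.23. The nitrogen atoms take part with a C2-N3 bond order of 2.01 and an N9-N3 bond order of 1.37.

Which end of the new bond holds the negative charge? The methylene end has a charge of -0.43 e on C6 at the reactant end of the path and a charge of -0.42 e on C6 at the transition state. The end with the aryl ring has a charge of 0.06 e on C2 at the reactant end of the path and a charge of 0.06 e on C2 at the transition state.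

Where between the two ends of the path does this point lie? The saddle point is early, and along the path the bonds change in one stage.

How high is the climb to it? Unless something else is named, an energy here is an electronic energy at ωB97M-V/def2-TZVP on geometries from B3LYP-D3(BJ)/def2-SVP in the gas phase and a barrier is counted from the minimum at the reactant end of the path. The computed climb is a barrier that comes to 10.8 kcal/mol in electronic energy above the minimum at the reactant end of the path at ωB97M-V/def2-TZVP//B3LYP-D3(BJ)/def2-SVP in the gas phase.

Does a surrounding medium move that height? At B3LYP-D3(BJ)/def2-SVP, in electronic energy, the SMD (solvation model based on density) continuum model of acetonitrile in place of the gas phase moves the barrier, counted from the reactant at its lowest located minimum, by 0.8 kcal/mol: the two values count as about the same.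

Where does the step end? The ring closure comes out with a reaction energy that comes to -58.4 kcal/mol in electronic energy between the minima at the two ends of the path at ωB97M-V/def2-TZVP//B3LYP-D3(BJ)/def2-SVP in the gas phase.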